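In `C[C:4]1=[C:9](c2ccc(Br)cc2)[CH2:6][N:7]=[N:2][CH2:3]1>>C[C:4]([C:9](c1ccc(Br)cc1)=[CH2:6])=[CH2:3].[N:7]#[N:2]`, two bonds have to break, C6-N7 and C3-N2, and every other change is one of bond order between atoms already joined. The step drawn here, read from left to right, is a retro-Diels-Alder loss of dinitrogen from a 3,6-dihydropyridazine to a diene. The reactant `C[C:4]1=[C:9](c2ccc(Br)cc2)[CH2:6][N:7]=[N:2][CH2:3]1` is a six-membered ring holding two nitrogen atoms and four carbon atoms. N2 and N7 are joined by a double bond, and each is bonded to a methylene carbon: N2 to C3 and N7 to C6. C3 is bonded to C4 and C6 to C9, and C4 and C9 share the carbon-carbon double bond of the ring. C4 carries a methyl group; C9 carries a phenyl ring with bromine at its para position. On the product side, N2 and N7 leave as `[N:7]#[N:2]`, in which N2-N7 is a triple bond. C6-C9 rises to a double bond, and so does C4-C3, each ending in a terminal methylene group. C9-C4 drops to a single bond, the one that joins the two double bonds of the diene `C=C(C)C(=C)c1ccc(Br)cc1`. No structure was relaxed in a solvent model: each such model acts on the gas-phase geometries as they are; each barrier stands above the reactant at its lowest located minimum; barriers are told in electronic energy, at B3LYP-D3(BJ)/def2-SVP. In the gas phase this step's barrier is 11.7 kcal/mol; in a conductor-like polarizable continuum model of toluene it is 12.9 kcal/mol; that makes a shift of +1.2 kcal/mol. In the class as counted, 345 steps, this change of medium moves the barrier by +1.0 kcal/mol in the median; +0.5 kcal/mol to +1.2 kcal/mol covers eight of ten steps; this step belongs to those counted and lies at the upper edge of that span. If a further step of this class is in question, the class's rule gives that step's barrier in the conductor-like model of toluene as the one in the gas phase plus 1.0 kcal/mol; the margin that goes with the estimate is 0.5 kcal/mol (so far does the span reach from its median); the margin is on the shift alone, not on how true the continuum model is. This step's barrier by the rule is 11.7 kcal/mol plus 1.0 kcal/mol, which is 12.7 kcal/mol; the barrier computed in the conductor-like model of toluene is 12.9 kcal/mol; the two lie 0.2 kcal/mol apart, inside the margin; had nothing been added, 1.2 kcal/mol would lie between the two.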